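The ring of atoms in which the bonds change belongs to this step: `N#[C:2][NH:8][CH:5]=[O:1]>>[H]/[N:8]=[CH:5]/[O:1][C:2]#N`. At the saddle point C2, N8, C5 and O1 form that ring of four atoms.

Sorted by what happens to the bonds, this step stands with steps that start from one molecule, from two public data sets, recomputed at one level, in which likewise a carbon-oxygen bond forms, a carbon-nitrogen bond breaks, a carbon-nitrogen single bond becomes a double bond and a carbon-oxygen double bond becomes a single bond.

Membership goes by the changing bonds and by which of them share an atom, not by what else the molecule bears; the largest member has 10 non-hydrogen atoms.

What is the starting molecule? It is a formamide with a cyano group on its nitrogen. N8 stands between two carbons, C2 of the cyano group and C5 of the formyl group, and bears one hydrogen. C5 bears a hydrogen of its own and a double bond to O1, and O1 has no other neighbour. C2 carries, by a triple bond, the one non-hydrogen atom outside the four reacting ones, the unlabelled cyano nitrogen.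

Which bonds change? C2-O1 forms, between the cyano carbon and the formyl oxygen. N8-C2 breaks. N8-C5 rises to a double bond. C5-O1 drops to a single bond.

What is new in the product? The cyano group now stands on O1, which links C5 and C2, and N8 now bears its hydrogen and C5 alone.

One level throughout, B3LYP-D3(BJ)/def2-SVP, gas phase, geometries and harmonic frequencies included; in this class one molecule passes through the saddle point; each barrier is taken from the minimum at the reactant end of the path.

The zero-point energy is the vibrational energy left at absolute zero; the saddle point's share less the starting point's is added to the electronic barrier.

A correction of -1.1 kcal/mol leads from this step's barrier of 60.2 kcal/mol in electronic energy to 59.1 kcal/mol with zero-point energy.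

111 steps counted for the class: a median correction of -2.5 kcal/mol, four in five between -2.8 kcal/mol and -1.6 kcal/mol; this step's correction lies over that range.

With only the electronic barrier of a further step in hand: take off 2.5 kcal/mol, keep 0.9 kcal/mol as margin; at least four of five counted steps lay inside.

On this step the rule predicts 57.7 kcal/mol, the calculation finds 59.1 kcal/mol, 1.4 kcal/mol away, outside the margin.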